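`CC(C)[C:9]1=[C:1](C)[CH2:6]N(C)[CH2:5]1>>CC(C)[c:9]1[c:1](C)[cH:6]n(C)[cH:5]1.[H][H]`

`CN1[CH2:5][C:9](c2ccc(C#N)cc2)=[C:1](C)[CH2:6]1>>Cn1[cH:5][c:9](-c2ccc(C#N)cc2)[c:1](C)[cH:6]1.[H][H]`

The two reactions shown share their class: either one, taken from left to right as drawn, is a loss of dihydrogen from a five-membered ring (a 1,4-elimination across the ring).

The single change between the two structures is the group on C9: an isopropyl group in the isopropyl member, a 4-cyanophenyl group in the 4-cyanophenyl member. The left-hand side of each reaction holds one molecule, a five-membered ring of a nitrogen atom and the carbons C6, C1, C9 and C5. C6 and C5 are methylene carbons bonded to the nitrogen, and C1 and C9 share the double bond of the ring. The right-hand side holds two molecules: a pyrrole ring and dihydrogen. In both members, the new bond H5-H6 forms, H5-C5 breaks and C6-H6 breaks. With the pyrrole ring written in localised bonds, C5-C9 rises to a double bond, C1-C6 rises to a double bond, and C9-C1 drops to a single bond. On each side of both reactions, the changed group is bonded directly to C9, an atom whose ring bonds change. C9 stands next to C5, the carbon that carries H5 on the left-hand side, and two ring bonds from C6, the carbon that carries H6. In the 4-cyanophenyl member, the cyano group stands at the para position of the phenyl ring, outside the atoms whose bonds change.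

Right-hand side less left-hand side, taken between the separate, relaxed molecules of the two sides: that is either member's reaction energy; a difference of 1.0 kcal/mol or less is too close to call; above that, the lower reaction energy is the more negative or less positive one; the reaction energies compared are electronic ones, from the single level B3LYP-D3(BJ)/def2-SVP; structures are not part of the comparison: reactants and products are the gas-phase ones in both media.

In the gas phase, 6.8 kcal/mol is computed as the reaction energy of the isopropyl member, 5.3 kcal/mol as that of the 4-cyanophenyl member; the 4-cyanophenyl member's reaction energy is the lower of the two, by 1.5 kcal/mol.

The isopropyl member has a reaction energy of 5.3 kcal/mol in a conductor-like polarizable continuum model of acetonitrile, the 4-cyanophenyl member one of 3.4 kcal/mol: the 4-cyanophenyl member is lower in reaction energy by 1.9 kcal/mol.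

The difference, the 4-cyanophenyl member's reaction energy less the isopropyl member's, is what a formal exchange would cost or give: the 4-cyanophenyl member's reaction forwards together with the isopropyl member's backwards.

The shifts from the gas phase to the conductor-like model of acetonitrile are -1.5 kcal/mol (the isopropyl member) and -1.9 kcal/mol (the 4-cyanophenyl member); the difference between the two changes by 0.4 kcal/mol, from -1.5 kcal/mol to -1.9 kcal/mol.

Within the class (213 counted pairs from 178 reactions), this change of medium shifts a reaction energy by 1.1 kcal/mol and the difference within a pair by 0.1 kcal/mol, median sizes; in eight pairs out of ten the difference changes by at most 0.3 kcal/mol; a lower member can be named in the gas phase in 88 pairs: in the conductor-like model of acetonitrile the same member is lower in 82, the other in none, and the call is too close in 6; this pair was itself counted.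

Looking ahead to the next pair of this class, the difference in the conductor-like model of acetonitrile can be put equal to the one in the gas phase, a rule that is off by 0.3 kcal/mol or less eight times out of ten; the lower member stays the lower in 82 of 88 pairs that can be ranked; single reaction energies are shifted at least twice as much, 1.1 kcal/mol against 0.1 kcal/mol in the median; whether the continuum model is right in itself, these counts do not say.

Held against that rule, this pair's difference changes by 0.4 kcal/mol, outside the rule's 0.3 kcal/mol; the ranking is the same both times: the 4-cyanophenyl member lies lower in the gas phase and in the conductor-like model of acetonitrile.

How often such an estimate holds was counted on some computed cases of the class; for further cases it may hold less often.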